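The forecaster thought of a strongly electron-poor radical as soon as it saw the two structures. The reaction as drawn is `c1oc2c(c(=O)c1Cc1cc(ccc1)OC)[c:3](O)[cH:9][c:6](O)c2.F[C:1](F)F>>c1c(OC)cccc1Cc1coc2C=[C:6]([C@H:9]([C:3](c2c1=O)O)[C:1](F)(F)F)O`. In kind, the step is an addition of a small carbon radical to a carbon of a six-membered aromatic ring.

Which ring carbon takes the radical? As drawn, C9 bears a hydrogen in the reactant and stands between C3 and C6, each of which carries a hydroxyl group. In the product C9 is bonded to C1, and C9-C1 is the bond that forms. The forecaster reasoned that the hydroxyl groups on either side should push electron density onto C9. It judged the pull of the ring carbonyl at this position to be modest. It expected the same hydroxyl groups to stabilise the developing radical.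

How high should the barrier be? The forecaster argued that polar charge transfer from the ring to the radical should lower the barrier below that of plain benzene. It assumed that weak attraction in the approach would offset part of the cost. The forecaster concluded that the saddle point should lie above the isolated molecules.

How should the transition state look? The forecaster reasoned that the strong new bond should pay early for the partial loss of ring character. It expected an early transition state, and it expected the forming C9-C1 bond to be long there.

What is the height in the calculation? Here the measure is gas-phase electronic energy, from the separated molecules. The source of the structures and energies is OrbMol v2 (a neural network potential). The calculation arrives at a 2.4 kcal/mol barrier, and the blind forecast of 1.5 kcal/mol for the barrier came out 0.9 kcal/mol too low. The path was followed from a single initial conformer.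

What of the step as a whole? For the two sides the result is a -20.8 kcal/mol reaction energy between the separated, relaxed molecules of the two sides.

What becomes of the ring around the attacked carbon? In the product as drawn, C9-C3 turns into a single bond, and C6-C9 becomes single. The optimised structures have C9-C3 of length 1.38 Å at the path's start and a C6-C9 distance of 1.39 Å at the reactant end. The same two bonds show a C9-C3 distance of 1.41 Å in the transition structure and a C6-C9 distance of 1.42 Å in the transition state. They come to a C9-C3 distance of 1.50 Å at the product end of the path and a C6-C9 distance of 1.51 Å at the product end of the path.

The remaining question is the new bond itself. It measures a C9-C1 distance of 1.54 Å at the end of the path. The other figure for it is a C9-C1 distance of 2.19 Å at the saddle point, and the forecast of 2.35 Å for C9-C1 turned out 0.16 Å too long. The potential imitates ωB97M-V with def2-TZVPD. One shift fitted to DFT on similar steps raised the energy of the separated reactants by four tenths of a kcal/mol.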